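`C[CH:1]=[N+:9]=[N-:6].CC[C:2]#[C:8]C>>CC[C:2]1=[C:8](C)[N:6]=[N:9][C@H:1]1C`

`C[CH:1]=[N+:9]=[N-:6].C[C:8]#[C:2]CO>>C[C@@H:1]1[N:9]=[N:6][C:8](C)=[C:2]1CO`

Each of the two reactions drawn here, read from left to right, is a 1,3-dipolar cycloaddition of a diazo compound to an alkyne.

One group separates the two reactions: the ethyl member carries an ethyl group on C2 of its alkyne, and the hydroxymethyl member carries a hydroxymethyl group on that same atom. C2 is itself a reacting atom, one that gains a bond. The partner in both is diazoethane, in which C1 bears a methyl group and a hydrogen and is double-bonded to N9, which has the positive formal charge; N9 is double-bonded to the terminal N6, which has the negative one. Each alkyne has a C2-C8 triple bond, with a methyl group on C8. Two bonds form, C1-C2 and N6-C8, and no bond is drawn as breaking. C1-N9 drops to a single bond, and C2-C8 drops to a double bond. Each product is a neutral ring of five atoms, C1, N9, N6, C8 and C2, with a nitrogen-nitrogen double bond; C1 retains its methyl group and hydrogen.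

A gap is called only where it is larger than 1.0 kcal/mol; the energies at both levels rest on the geometries optimised at B3LYP-D3(BJ)/def2-SVP; every barrier below is an electronic energy in the gas phase; a barrier means, for both members, the height above the separated molecules.

The ethyl member comes to a barrier of 14.1 kcal/mol at B3LYP-D3(BJ)/def2-SVP, the hydroxymethyl member to one of 12.3 kcal/mol: the two lie 1.8 kcal/mol apart, and the hydroxymethyl member has the lower barrier.

The ethyl member's barrier stands at 16.2 kcal/mol and the hydroxymethyl member's at 14.3 kcal/mol at B3LYP-D3(BJ)/def2-TZVP, a gap of 1.9 kcal/mol with the hydroxymethyl member as the lower.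

Between B3LYP-D3(BJ)/def2-SVP and B3LYP-D3(BJ)/def2-TZVP the two barriers move by +2.1 kcal/mol (the ethyl member) and +2.0 kcal/mol (the hydroxymethyl member); taken as the hydroxymethyl member's barrier less the ethyl member's, the gap is -1.8 kcal/mol at B3LYP-D3(BJ)/def2-SVP and -1.9 kcal/mol at B3LYP-D3(BJ)/def2-TZVP, a move of 0.1 kcal/mol.

Over 560 counted pairs, made of 484 reactions of this class, a barrier's move has a median size of 2.5 kcal/mol, a gap's move one of 0.4 kcal/mol, and eight of ten gaps move by no more than 1.0 kcal/mol; the order that is called at B3LYP-D3(BJ)/def2-SVP, in 403 pairs, stands at B3LYP-D3(BJ)/def2-TZVP in 353, is turned round in 1 and is too close to call in 49; this pair is one of those counted.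

When a further pair of the class is taken up, the gap at B3LYP-D3(BJ)/def2-SVP carries over to B3LYP-D3(BJ)/def2-TZVP as it is, within 1.0 kcal/mol in eight cases of ten; the barriers themselves move at least twice as far: 2.5 kcal/mol in the median against 0.4 kcal/mol; the 1.0 kcal/mol comes from the spread of the gaps' moves and says nothing of the error of either level.

This pair's gap moves by 0.1 kcal/mol, within the allowance of 1.0 kcal/mol; the pair's order holds: the hydroxymethyl member has the lower barrier at B3LYP-D3(BJ)/def2-SVP and at B3LYP-D3(BJ)/def2-TZVP.

How often such an estimate holds was counted on some computed cases of the class; for further cases it may hold less often.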